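`COc1ccccc1[CH2:8][CH2:2][S@@:4](C)=[O:3]>>COc1ccccc1[CH:8]=[CH2:2].C[S:4][OH:3]`

`CC(=O)N(C)[CH2:8][CH2:2][S@:4](C)=[O:3]>>CC(=O)N(C)[CH:8]=[CH2:2].C[S:4][OH:3]`

One class holds both reactions shown: taken from left to right as drawn, either one is a sulfoxide syn elimination.

The 2-methoxyphenyl member and the acetyl(methyl)amino member share one reacting core. On the left-hand side of each stands one molecule with a two-carbon chain: C2 carries the sulfur S4, S4 carries a methyl group and the oxygen O3, and C8 carries the hydrogen H8 and the varied group. On the right-hand side of each stand two molecules: an alkene made up of C8 and C2 with their groups, and a small sulfur compound in which S4 carries the methyl group and O3, and O3 carries the former H8. The H8-O3 bond forms, C8-C2 rises to a double bond, and H8-C8 and C2-S4 break. The sulfur-oxygen bond, drawn double on the left, is drawn single on the right.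

The one group that is changed stands on C8, an atom whose bonds change. In the 2-methoxyphenyl member it is a benzene ring joined to C8 through a ring carbon, with a methoxy group on the neighbouring ring carbon. In the acetyl(methyl)amino member it is a nitrogen joined to C8, bearing a methyl group and an acetyl group. On the right-hand side, C8 with this group is one end of the double bond.

The four reaction energies are electronic energies, computed at B3LYP-D3(BJ)/def2-SVP; the same structures, those optimised in the gas phase, are used in both media; lower means further towards the negative; at 1.0 kcal/mol or less apart, two reaction energies are too close to call; one definition serves both members: right-hand side less left-hand side, taken between the separate, relaxed molecules of the two sides.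

The reaction energies in the gas phase are 12.2 kcal/mol (the 2-methoxyphenyl member) and 9.3 kcal/mol (the acetyl(methyl)amino member), so that the acetyl(methyl)amino member lies 2.9 kcal/mol lower.

In a conductor-like polarizable continuum model of toluene the reaction energy of the 2-methoxyphenyl member is 12.5 kcal/mol and that of the acetyl(methyl)amino member 9.5 kcal/mol; the acetyl(methyl)amino member's reaction energy is the lower of the two, by 3.0 kcal/mol.

Subtracting the 2-methoxyphenyl member's reaction energy from the acetyl(methyl)amino member's gives the energy of a formal exchange: the acetyl(methyl)amino member's reaction forwards, the 2-methoxyphenyl member's backwards.

The step from the gas phase to the conductor-like model of toluene changes the reaction energy of the 2-methoxyphenyl member by +0.3 kcal/mol and that of the acetyl(methyl)amino member by +0.2 kcal/mol; the difference was -2.9 kcal/mol and becomes -3.0 kcal/mol: a change of 0.1 kcal/mol.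

For this class the count runs over 80 pairs, which draw on 76 reactions: one reaction energy shifts by 0.3 kcal/mol and a pair's difference by 0.5 kcal/mol (median sizes); in eight pairs out of ten the difference changes by 0.9 kcal/mol at most; a lower member is named in the gas phase in 46 pairs; in the conductor-like model of toluene that member stays lower in 43, gives way in none, and the call is too close in 3; the pairs counted for the class include this pair.

On a further pair from this class, take the difference as it stands in the gas phase and use that value in the conductor-like model of toluene: eight pairs out of ten stay within 0.9 kcal/mol; of the 46 ranked pairs the ranking survives in 43; single reaction energies are shifted no more than differences in this class: 0.3 kcal/mol against 0.5 kcal/mol in the median; the accuracy of the continuum model is not what these counts test.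

In this pair the difference changes by 0.1 kcal/mol, within the rule's 0.9 kcal/mol; and the acetyl(methyl)amino member keeps the lower reaction energy from the gas phase to the conductor-like model of toluene.

How often such an estimate holds was counted on some computed cases of the class; for further cases it may hold less often.

A basis as small as def2-SVP describes oxidised sulfur poorly. With the geometries unchanged, a better level, ωB97M-V/def2-TZVP, gives gas-phase reaction energies of +20.0 kcal/mol for the 2-methoxyphenyl member and +16.4 kcal/mol for the acetyl(methyl)amino member.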